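How high is the barrier when an amide turns about the bond between its carbonyl carbon and its nitrogen, with an aromatic ring on that nitrogen? The step, each time, is a turn around the bond from carbon to nitrogen of an N-aryl amide. The case rests on the drawings of the molecules and on the energies computed for each of them, taken in turn below. Behind the energies and coordinates stands the neural network potential OrbMol v2.

The first case is `c1c(ccc(c1)-c1co[c:6](n1)[NH:4][C:3](C1=[N:2]NC[C@H]1c1ccccc1)=[O:1])C`, compound P. Its carbonyl carbon C3 carries O1 and a five-membered ring holding adjacent nitrogens, of which N2 is joined by a double bond to the ring carbon on C3, with a phenyl group on the neighbouring ring carbon. On N4 sit H4 and C6, a carbon of an oxazole ring that bears a methylphenyl group. In the form it leaves C6 of compound P stands on the side of O1, and in the form it reaches H4 does. C3-N4 of compound P reads 1.45 Å in the transition state, against 1.38 Å in the form it leaves and 1.38 Å in the form it reaches. H4···N2 of compound P goes from 2.3 Å in the form it leaves to 3.4 Å in the transition structure and to 3.9 Å in the form it reaches. The group joined through C6-N4 of compound P turns as well.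

The second case is `c1[c:9](/c(=[N:11]/[H])oc2c1cccc2OC)[C:12](=[O:7])[NH:8][c:10]1n(cnc1C#N)-c1ccccc1`, compound Q. Here C12 carries O7 and stands on C9 of a six-membered oxygen ring fused to a benzene ring that bears a methoxy group; the ring carbon next to C9 holds N11 by a double bond, and N11 ends in a hydrogen. On N8 sit H8 and C10, a carbon of a five-membered ring with two nitrogens, which also bears a cyano group and a phenyl group. The side of O7 of compound Q is held by C10 in the form it leaves and by H8 in the form it reaches. At the saddle point C12-N8 of compound Q comes to 1.46 Å; it is 1.36 Å in the form it leaves and 1.39 Å in the form it reaches. The distance H8···N11 of compound Q is 1.9 Å in the form it leaves, 3.2 Å in the transition state and 4.5 Å in the form it reaches. The group joined through C9-C12 of compound Q turns as well.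

The third case is `Oc1c(OC)cc(/C=[CH:19]/[C:15](=[O:16])[N:18]([c:14]2ncccc2)[CH2:17]CN(C)C)cc1`, compound R. Its C15 carries O16 and C19, the alkene carbon that leads to a benzene ring with hydroxy and methoxy groups. N18 holds C14, a carbon of a pyridine ring next to the ring nitrogen, and C17, the start of a two-carbon chain ending in a dimethylamino group. The side of O16 of compound R is held by C17 in the form it leaves and by C14 in the form it reaches. In the form it leaves C15-N18 of compound R is 1.38 Å, at the saddle point 1.44 Å, in the form it reaches 1.38 Å. The group joined through C19-C15 of compound R turns as well. A turn about N18-C14 of compound R comes with the motion.

OrbMol v2 was built to copy ωB97M-V in def2-TZVPD. How, then, do the barriers of the molecules rank? Barriers count from the first minimum, as gas-phase electronic energy. The computation gives a 14.4 kcal/mol barrier for compound P, beside a climb of 19.4 kcal/mol to the saddle point for compound Q. The same treatment gives a barrier of 9.4 kcal/mol for compound R. One starting conformer of each molecule was followed. The step of compound P ends 4.5 kcal/mol above its start. From the lowest barrier to the highest the order is compound R, compound P, compound Q. The end of compound Q lies 7.9 kcal/mol above the start. Each molecule has one located transition state here, and more may exist. Counted from the start, the final form of compound R is 4.7 kcal/mol higher. These are different molecules, so a gap in barrier need not come from the axis alone.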